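`C[C:7](C)=[N+:5]=[N-:9].c1cncc(C[C:3]#[CH:4])c1`

Two methyl groups sit on C7 of the diazo partner `C[C:7](C)=[N+:5]=[N-:9]`, and its terminal nitrogen N9 carries no substituent. The alkyne `[CH:4]#[C:3]Cc1cccnc1` has a hydrogen on C4 and a methylene group on C3, and a 3-pyridyl ring hangs on that methylene. The reaction of this member, as drawn, is `C[C:7](C)=[N+:5]=[N-:9].c1cncc(C[C:3]#[CH:4])c1>>C[C:7]1(C)[N:5]=[N:9][C:3](Cc2cccnc2)=[CH:4]1`. The bonds C7-C4 and N9-C3 form, C4-C3 drops to a double bond and C7-N5 drops to a single bond. The second member has the same diazo partner and the alkyne `[CH:4]#[C:3]Cc1c(F)c(F)c(F)c(F)c1F`, with pentafluorophenyl in place of 3-pyridyl. The change stands one saturated carbon away from C3, an atom that gains a bond.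

The forecaster reasoned that the filled orbital of the diazo compound would feed the empty orbital of the alkyne. It argued that an alkyne poorer in electrons should then meet a lower barrier. The forecaster judged that the fluorines would pull harder through the methylene than the single ring nitrogen. It also pictured the fluorinated ring making a small stabilizing contact with the diazo fragment. The forecaster expected the saturated spacer to damp both effects. It concluded that the pentafluorophenyl member would have the lower barrier, and that the spacer would limit the gap.

Here the level is ωB97M-V/def2-TZVP//B3LYP-D3(BJ)/def2-SVP in the gas phase, energies are told in electronic energy and a barrier is measured from the separated molecules, save where something else is named. On the order of the two members, the blind forecast that the pentafluorophenyl member would have the lower barrier holds: the barrier in electronic energy above the separated molecules at ωB97M-V/def2-TZVP//B3LYP-D3(BJ)/def2-SVP in the gas phase for the 3-pyridyl member, 11.8 kcal/mol, is higher than that for the pentafluorophenyl member, 10.5 kcal/mol. The blind forecast of 1.2 kcal/mol for the gap by which the pentafluorophenyl member would lie below the other, both barriers taken in electronic energy above the separated molecules at ωB97M-V/def2-TZVP//B3LYP-D3(BJ)/def2-SVP in the gas phase, came out 0.1 kcal/mol too small, which counts as a hit. The barrier in electronic energy above the separated molecules at ωB97M-V/def2-TZVP//B3LYP-D3(BJ)/def2-SVP in the gas phase of the 3-pyridyl member lies 1.3 kcal/mol above that of the pentafluorophenyl member.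

At each transition state the questions go to N9-C3, the new bond at C3, and then to C7-C4. The bond orders are of Wiberg's kind, in the IAO basis, at B3LYP-D3(BJ)/def2-SVP. Set side by side, the two members are about the same in the mean share of their change in bond order that the two forming bonds have made, the share of its change in bond order that C7-C4 has made, the share of its change in bond order that N9-C3 has made and the synchronicity, all at the transition state. For the position on the path, the transition state is early in both members.

The step ends in the ring `CC1(C)C=C(Cc2cccnc2)N=N1` for the 3-pyridyl member and in `CC1(C)C=C(Cc2c(F)c(F)c(F)c(F)c2F)N=N1` for the pentafluorophenyl member. Between these ends and the starting molecules, the reaction energy in electronic energy between the separate, relaxed molecules of the two sides at ωB97M-V/def2-TZVP//B3LYP-D3(BJ)/def2-SVP in the gas phase for the pentafluorophenyl member, -62.1 kcal/mol, and that for the 3-pyridyl member, -61.2 kcal/mol, are about the same. For comparison, the barrier in electronic energy above the separated molecules at B3LYP-D3(BJ)/def2-SVP in the gas phase for the pentafluorophenyl member, 7.6 kcal/mol, is lower than that for the 3-pyridyl member, 9.0 kcal/mol.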